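`Clc1ccc([CH:1]=[N+:5]=[N-:2])cc1.N#C[C:6]#[C:4]C#N`

C1-C6 and N2-C4 are the two bonds you have to make in this reaction: `Clc1ccc([CH:1]=[N+:5]=[N-:2])cc1.N#C[C:6]#[C:4]C#N>>N#C[C:6]1=[C:4](C#N)[N:2]=[N:5][C@@H:1]1c1ccc(Cl)cc1`. The step drawn here, read from left to right, is a 1,3-dipolar cycloaddition of a diazo compound to an alkyne.

What do you have on the left? Your diazo compound is `[N-:2]=[N+:5]=[CH:1]c1ccc(Cl)cc1`. Its C1 carries a hydrogen and a para-chlorophenyl group, and a double bond joins it to N5. N5 is the central nitrogen, with a formal positive charge, and N2 is the terminal nitrogen, with a formal negative charge.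

And the partner? The alkyne `N#C[C:6]#[C:4]C#N` has a triple bond between C6 and C4, and each of these two carbons bears one cyano group. Its two ends are alike as drawn.

What do you find on the right? You find one neutral molecule, `N#C[C:4]1=[C:6](C#N)[C@@H:1](c2ccc(Cl)cc2)[N:5]=[N:2]1`, built on a ring of five atoms. Walk round it and you meet C1, C6, C4, N2 and N5.

Which bonds are broken? None breaks outright. C1-N5 drops to a single bond, and C6-C4 drops to a double bond. Where do the new bonds land? C1-C6 ties the diazo carbon to one alkyne carbon, and N2-C4 ties the terminal nitrogen to the other.

What has become of C1? It now has four different partners: the hydrogen, the para-chlorophenyl group, N5 and C6. You see it drawn as a stereocentre, with one configuration. The two formal charges of the diazo group are absent from the product as drawn.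

The comparison is of electronic energies in the gas phase; one set of geometries, optimised at B3LYP-D3(BJ)/def2-SVP, serves both levels; each reaction energy is taken between the separate, relaxed molecules of the two sides. This step's reaction energy reads -44.6 kcal/mol at B3LYP-D3(BJ)/def2-SVP and -53.3 kcal/mol at ωB97M-V/def2-TZVP, a shift of -8.7 kcal/mol. Within the class, over 479 counted steps, the median shift is -2.4 kcal/mol and eight of ten fall between -4.2 kcal/mol and -0.6 kcal/mol; this step, one of those counted, lies under that span. For a further step in this class, the estimate of the reaction energy at ωB97M-V/def2-TZVP is the value at B3LYP-D3(BJ)/def2-SVP less 2.4 kcal/mol, allowing 1.8 kcal/mol, as far as that span reaches from the median; it is the shift's spread that the margin measures: how near either level comes to the true value is another matter. On this step: -44.6 kcal/mol less 2.4 kcal/mol gives -47.0 kcal/mol; the value computed at ωB97M-V/def2-TZVP is -53.3 kcal/mol; the two values lie 6.3 kcal/mol apart, outside the margin.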